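`C[N+:9](C)([CH2:2][CH3:1])[CH-:4][c:7]1ccc(C#N)cc1`

The bonds to make and break are H1-C4, H1-C1 and C2-N9, and they stand in this reaction: `C[N+:9](C)([CH2:2][CH3:1])[CH-:4][c:7]1ccc(C#N)cc1>>[CH2:1]=[CH2:2].C[N:9](C)[CH2:4][c:7]1ccc(C#N)cc1`. As drawn, from left to right, this step is an alpha',beta elimination of a free ammonium ylide over five centres, the ylide carbon taking the beta hydrogen, giving an alkene and a tertiary amine. What do you have on the left? One molecule, an ammonium ylide with a formal plus charge on N9 and a formal minus charge on C4, and neutral as a whole. N9 carries two methyl groups, an ethyl group and C4. What sits on C4? One hydrogen and the ring carbon C7 of a benzene ring, and that ring has a cyano group para to C7. Now the ethyl group: C2, the methylene carbon, is the one bound to N9, and C1 is its methyl carbon. Which hydrogen is in play? H1, one of the three hydrogens on C1. H1-C1 breaks, H1-C4 forms, C2-N9 breaks, and C1-C2 rises to a double bond. What do you have on the right? Two molecules: ethene, made of C1 and C2, and a tertiary amine in which C4 now bears the former H1 and neither C4 nor N9 carries a formal charge. The two barriers are taken from the reactant at its lowest located minimum; one level serves throughout, B3LYP-D3(BJ)/def2-SVP, for geometries and harmonic frequencies too; free energies are for an ideal gas at 1 atm, 298.15 K; in this class one molecule passes through the saddle point. The Gibbs free energy of activation is the electronic barrier plus the changes in zero-point energy and thermal enthalpy, plus the entropy term, which is minus the temperature times the change in entropy. This step's barrier goes from 13.2 kcal/mol in electronic energy to 9.7 kcal/mol in free energy: by -3.5 kcal/mol. Four in five of 35 counted steps of the class show a correction from -4.2 kcal/mol to -1.5 kcal/mol, median -2.9 kcal/mol; this step's correction lies inside that range. With 2.9 kcal/mol taken off, the electronic barrier met the barrier in free energy within 1.4 kcal/mol in at least four of five counted steps; the same serves for a further step of the class. Applied here the rule yields 10.3 kcal/mol, the calculation 9.7 kcal/mol; that leaves 0.6 kcal/mol, which is inside the margin.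

How often such an estimate holds was counted on some computed cases of the class; for further cases it may hold less often.

On the same geometries the more reliable ωB97M-V/def2-TZVP gives this step an electronic barrier of 22.3 kcal/mol.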